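Look at what sits on the reacting atoms in `COC(=O)[c:1]1c(=O)o[cH:3][cH:4][cH:2]1.C[Se][CH:8]=[CH2:5]>>COC(=O)[C@@:1]12C(=O)O[C@@H:3]([CH:4]=[CH:2]1)[C@H:8]([Se]C)[CH2:5]2`. C1 carries the ester group and is bonded to the ring carbonyl carbon. C3 is bonded to the ring oxygen, and C2 and C4 lie between C1 and C3. On the other partner, C8 carries the methylselenyl group and C5 is the bare methylene end.

The step drawn here, read from left to right, is a Diels-Alder reaction of a 2-pyrone with an alkene.

What must change? Two bonds form, C1-C5 and C3-C8. C1-C2, C3-C4 and C5-C8 drop to single bonds, and C2-C4 rises to a double bond.

What would you expect from these structures alone? The forecaster reasoned that both carbonyl groups pulled electron density out of the ring. It reasoned that the selenium group pushed electron density into the alkene. The forecaster judged C5 to be the nucleophilic end of the alkene, but mistook C1 for the most electrophilic end of the diene, which with both carbonyl groups on C1 is the far end, C3. The forecaster concluded that C1-C5 would change before C3-C8. It expected a single transition state and a path in one stage. The transition state should be central, roughly midway between reactant and product. For the barrier the forecaster reasoned that the ring would lose stabilization in the transition state. It thought the selenium group a modest donor and the activation by the ester group only partial.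

Now to the calculation, and you need two conventions for it. What follows is electronic energy at B3LYP-D3(BJ)/def2-SVP in the gas phase wherever nothing else is named, with each barrier counted from the complex of the two partners. The charges are IAO charges and the bond orders are of Wiberg's kind, in the IAO basis.

Follow C1-C5 and C3-C8 along the path: at 23% of the stretch of the path in which the bonds change the electronic energy at B3LYP-D3(BJ)/def2-SVP in the gas phase is 18.2 kcal/mol above the complex of the two partners, with C1-C5 at 2.44 Å (bond order 0.13), C3-C8 at 2.44 Å (0.14).

Where does the transition state lie? The transition state comes at 48% of the stretch of the path in which the bonds change.

How high does it stand? One figure is a barrier in electronic energy above the complex of the two partners at ωB97M-V/def2-TZVP//B3LYP-D3(BJ)/def2-SVP in the gas phase that comes to 27.3 kcal/mol. The path's own figure is a barrier in electronic energy above the complex of the two partners at B3LYP-D3(BJ)/def2-SVP in the gas phase that comes to 24.9 kcal/mol. The blind forecast of 21.0 kcal/mol for the barrier in electronic energy above the complex of the two partners at B3LYP-D3(BJ)/def2-SVP in the gas phase was 3.9 kcal/mol too low.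

In what sequence do the two new bonds change? C1-C5 reaches half of its change at 55% of the stretch of the path in which the bonds change, and C3-C8 reaches half of its change at 53% of that stretch. C3-C8 and C1-C5 are about equally far along at the transition state. The blind forecast that C1-C5 would change before C3-C8 along the path stays open: the calculation does not settle it.

Turning to the position of the transition state, the blind forecast that the transition state would be central holds: judged by how far the bond changes have come at the transition state, 41% on average (under 40% early, over 60% late), the transition state is central; the per cent of the stretch says where it lies on the way, which is another measure. The blind forecast that the path would run in one stage holds: the path has a single stage.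

Now return to C1-C5 and C3-C8: at 99% of the stretch of the path in which the bonds change the electronic energy at B3LYP-D3(BJ)/def2-SVP in the gas phase is 7.1 kcal/mol below the complex of the two partners, with C1-C5 at 1.74 Å (bond order 0.87), C3-C8 at 1.60 Å (0.95). The point at 99% of that stretch is not the path's end: its energy stands 9.7 kcal/mol above the minimum at the product end of the path. The calculation gives a reaction energy of -16.8 kcal/mol in electronic energy between the minima at the two ends of the path at B3LYP-D3(BJ)/def2-SVP in the gas phase. With the geometries unchanged, a better level, ωB97M-V/def2-TZVP, gives this step a reaction energy of -24.1 kcal/mol.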